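Two bonds have to be broken and none has to be made in `COC(=O)[C:5]1=[C:9](C(OC)OC)[O:8][C:1](=[O:4])[C:3]1=[O:7]>>COC(=O)[C:5]([C:9](C(OC)OC)=[O:8])=[C:3]=[O:7].[C-:1]#[O+:4]`: O8-C1 and C1-C3. As drawn, from left to right, this step is a loss of carbon monoxide from a furan-2,3-dione to an alpha-oxoketene. The reactant is a single five-membered ring of the atoms C1, C3, C5, C9 and O8, and it carries no formal charge. O8 is the ring oxygen, bonded to C1 on one side and to C9 on the other. C1 bears O4 by a double bond and C3 bears O7 by a double bond, so the ring holds two adjacent carbonyl carbons, joined to each other by C1-C3. C3 is bonded to C5 by a single bond, and C5 and C9 share the one carbon-carbon double bond of the ring. C5 bears the methyl ester group, attached through its carbonyl carbon. C9 bears the dimethoxymethyl group, a carbon with two methoxy groups and one hydrogen. The bonds within these two groups stand unchanged on both sides of the reaction. Once O8-C1 and C1-C3 are broken, C1 and O4 leave the ring as carbon monoxide: C1-O4 rises to a triple bond, drawn with a formal negative charge on C1 and a formal positive charge on O4. The remaining chain is open. O8-C9 rises to a double bond, so C9 is now a ketone carbon between C5 and the dimethoxymethyl group. C5-C9 drops to a single bond. C3-C5 rises to a double bond, and C3, which still bears O7, is the middle carbon of a ketene unit. Both barriers are electronic energies in the gas phase, counted from the reactant at its lowest located minimum, on geometries from B3LYP-D3(BJ)/def2-SVP. Between B3LYP-D3(BJ)/def2-SVP and ωB97M-V/def2-TZVP this step's barrier moves by +0.1 kcal/mol: from 25.0 kcal/mol to 25.1 kcal/mol. Of its class 219 steps are computed alike: for them that move has a median of -0.5 kcal/mol, and eight of ten lie between -2.4 kcal/mol and +0.3 kcal/mol: this step lies inside that span. Between B3LYP-D3(BJ)/def2-SVP and ωB97M-V/def2-TZVP the class's median move is small, -0.5 kcal/mol: on a next step of this class computed alike it is the allowance that counts: 1.9 kcal/mol around the barrier at B3LYP-D3(BJ)/def2-SVP with the median added, as in eight of ten or more of these steps. Tried on this step: 24.5 kcal/mol expected, 25.1 kcal/mol found at ωB97M-V/def2-TZVP: off by 0.6 kcal/mol, inside the allowance.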